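Problem. Consider the unimolecular rearrangement `C[C:8](C)=[N+:9]([N-:6]C)[CH2:7]C>>C[C:8](C)=[N:9][N:6](C)[CH2:7]C`, in which an ethyl group changes its place between two neighbouring nitrogen atoms. How high is the barrier, and how long are the two partial bonds C7-N9 and C7-N6 at the transition state? The convention for the answer is this: the level is B3LYP-D3/TZVP in the gas phase and the energies are given in electronic energy, unless something else is named; a barrier is counted from the reactant as the data set optimised it on its own. The energies are the RGD1 data set's own, at B3LYP-D3/TZVP; the set assigned the saddle point to this reaction with a trained classifier and reports no path followed from it at a DFT level; bond orders and charges are ours, at B3LYP-D3(BJ)/def2-SVP on the data set's geometries. The data set lists this step in the opposite direction: the side told here as the reactant is the one that it lists as the product, and the barrier told here is counted from the data set's own energies of the saddle point and of that side.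

Solution. The reactant `C[CH2:7][N+:9]([N-:6]C)=[C:8](C)C` is drawn with separated formal charges. N9 carries the positive charge, is doubly bonded to C8 and holds the ethyl group through the methylene carbon C7. Its neighbour N6 carries the negative charge and one methyl group. The product `C[CH2:7][N:6](C)[N:9]=[C:8](C)C` is drawn without formal charges: the double bond between C8 and N9 is kept, N9 has two neighbours, and N6 holds both the methyl and the ethyl group. Setting the two drawings side by side shows what must change. C7-N9 breaks and C7-N6 forms, while the nitrogen-nitrogen bond stands in both drawings. The reacting atoms C7, N9 and N6 are therefore the corners of a ring of three atoms at the transition state, with C7 as the bridging corner.

The first question is the height of the barrier. The forecaster reasoned that an alkyl carbon partly bonded to two nitrogens at once is an electronically awkward arrangement, so that the shift should cost energy. It thought that this cost would be tempered by the driving force of cancelling the charge separation. It also argued that the anionic N6 should be a good nucleophile standing next to the site that C7 leaves. The forecaster judged that the two methyl groups on C8 would stabilise the cationic end of the reactant and so add something to the barrier. For this case the calculation gives a barrier of 56.8 kcal/mol in electronic energy at B3LYP-D3/TZVP in the gas phase (above the reactant as the data set optimised it on its own). On the barrier: the blind forecast of 33.0 kcal/mol for the barrier in electronic energy at B3LYP-D3/TZVP in the gas phase (above the reactant as the data set optimised it on its own) lies 23.8 kcal/mol under the calculated value. The energy balance of the step appears in the calculation as a reaction energy in electronic energy at B3LYP-D3/TZVP in the gas phase (between the molecules of the two sides, each as the data set optimised it on its own) that comes to -24.5 kcal/mol. The way back to the charge-separated form has an 81.4 kcal/mol reverse barrier in electronic energy at B3LYP-D3/TZVP in the gas phase (above the product as the data set optimised it on its own).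

The second question is the geometry of the three-membered arrangement. The forecaster expected both partial bonds to be long, since it pictured C7 roughly equidistant from two nitrogens that themselves sit close to one another. It reasoned that bonding to the anionic nitrogen would develop somewhat early, so that the breaking bond should be slightly longer than the forming one. The calculated saddle point shows lengths of 2.06 Å for C7-N9 and 2.16 Å for C7-N6 at the transition state. The guess that the breaking bond would be slightly longer than the forming one did not hold. On the breaking bond: the forecast of 1.98 Å for C7-N9 is 0.08 Å shorter than the calculated value and counts as a hit. On the forming bond: the forecast of 1.90 Å for C7-N6 is 0.26 Å shorter than the calculated value.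

The third question is how far each bond has changed at the saddle point, and here a definition is needed: by bond order is meant the Wiberg bond order in the IAO basis, by charge the IAO charge, at B3LYP-D3(BJ)/def2-SVP on the data set's geometries. The calculation gives a C7-N9 bond order of 0.35 at the transition state and a C7-N6 bond order of 0.39. On the share of each change: C7-N9 has made 63% of its change in bond order, and C7-N6 has made 38% of its change in bond order. For the pair as a whole, on average the two forming and breaking bonds stand at 51% of their change in bond order. The bond next to the ring, drawn double on both sides, has a C8-N9 bond order of 1.65. The charges on the three corners of the ring are -0.08 e on N9, -0.07 e on C7 and -0.29 e on N6.

Answer: a barrier of 56.8 kcal/mol in electronic energy at B3LYP-D3/TZVP in the gas phase (above the reactant as the data set optimised it on its own); C7-N9 at 2.06 Å and C7-N6 at 2.16 Å at the transition state.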